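Question: follow the cycloaddition of `CC(=O)/[CH:8]=[N+:4](/C)[O-:3]` with `C[Se][CH:7]=[CH2:2]` to `C[Se][C@H:7]1[C@@H:8](C(C)=O)[N:4](C)[O:3][CH2:2]1` along its path, and say where the transition state lies and how high the barrier is.

Answer. Begin with the groups on the reacting atoms. In the three-atom partner, C8 carries an acetyl group and one hydrogen and is drawn with a double bond to N4. N4 bears a methyl group and the formal positive charge. O3 is bonded to N4 alone and bears the formal negative charge. In the alkene, C7 carries the methylselanyl group and one hydrogen, and C2 is an unsubstituted methylene end.

The product is a ring of five atoms as drawn, made up of C7, C8, N4, O3 and C2. Two bonds form: C8-C7 is a new bond between the acetyl-bearing carbon and the selenium-bearing carbon, and O3-C2 is a new bond between the oxygen and the methylene end. C8-N4 drops to a single bond, and C7-C2 drops to a single bond. The formal charges on N4 and O3 are gone in the product. The acetyl group and the methylselanyl group end up on neighbouring ring carbons. At the saddle point the reacting atoms form a ring of five atoms, and the arrangement is exo, with the acetyl carbonyl group s-trans to the reacting C8-N4 double bond.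

Three things are open. How many stages does the path have? Where on it does the transition state lie? How high is the barrier?

Two conventions come before any number. For the bonds, bond orders are Wiberg bond orders in the IAO basis and charges are IAO charges. For the energies, barriers are counted from the complex of the two partners; unless something else is named they are given in electronic energy, in the gas phase, at B3LYP-D3(BJ)/def2-SVP.

On the number of stages, the path has a single stage. That leaves one summit to locate, and the transition state lies at 52% of the stretch of the path in which the bonds change; judged by how far the bond changes have come, the transition state is central.

The things to look at close to the summit are the two gaps that have to close, between C8 and C7 and between O3 and C2, along with the energy. In the calculation, at 51% of the stretch of the path in which the bonds change the electronic energy at B3LYP-D3(BJ)/def2-SVP in the gas phase is 17.5 kcal/mol above the complex of the two partners, with C8-C7 at 2.27 Å (bond order 0.34), O3-C2 at 2.00 Å (0.41).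

How far along the path does each new bond reach the midpoint of its own change? For the carbon-carbon bond, C8-C7 reaches half of its change at 61% of the stretch of the path in which the bonds change. For the carbon-oxygen bond, O3-C2 reaches half of its change at 56% of that stretch.

Next, look at the same two distances and bond orders on the product side of the summit, where the ring is closing. The computed path shows that at 76% of the stretch of the path in which the bonds change the electronic energy at B3LYP-D3(BJ)/def2-SVP in the gas phase is 9.0 kcal/mol above the complex of the two partners, with C8-C7 at 1.99 Å (bond order 0.67), O3-C2 at 1.72 Å (0.74).

What remains is the height of the summit itself. The optimised structures yield a barrier in electronic energy above the complex of the two partners at B3LYP-D3(BJ)/def2-SVP in the gas phase that comes to 17.5 kcal/mol. Single-point energies on the same geometries give a barrier in electronic energy above the complex of the two partners at ωB97M-V/def2-TZVP//B3LYP-D3(BJ)/def2-SVP in the gas phase that comes to 20.3 kcal/mol.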